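Start with what sits at the reacting atoms in `O=[C:3]=[CH:8]/[CH:2]=[CH:7]\[CH:1]=[CH:9]/C1CCC1>>O=[C:3]1[CH:8]=[CH:2][CH:7]=[CH:1][C@H:9]1C1CCC1`: C3 is the central carbon of a ketene, bonded to the oxygen and to C8, and C9 bears one hydrogen and a cyclobutyl group. As drawn, from left to right, this step is a six-electron ring closure of a dienylketene to a cyclohexa-2,4-dienone. What is the reactant, then? You have an open chain of six carbons running from C3 to C9, with the ketene at one end and double bonds at C2-C7 and C1-C9. The drawing makes C2-C7 cis, with C8 and C1 on the same side of it, and C1-C9 cis as well, with C7 and the cyclobutyl group on the same side. Which bond is new? C3-C9 forms, and it joins the two ends of the chain. Along the chain, C3-C8, C2-C7 and C1-C9 each drops to a single bond, while C8-C2 and C7-C1 each rises to a double bond. And the product? You now have a six-membered ring in which C3 is the carbonyl carbon and C9, bonded to C1 and C3, is drawn with a defined configuration. One level serves throughout, B3LYP-D3(BJ)/def2-SVP, and the energies are electronic; barriers are heights above the minimum at the reactant end of the path; the structures are the gas-phase ones throughout, and a solvent model is laid on them in single-point calculations. From the gas phase to a conductor-like polarizable continuum model of toluene this step's barrier goes from 11.3 kcal/mol to 11.2 kcal/mol, a shift of -0.1 kcal/mol with the change of medium. With 67 steps of this class counted, the same change of medium shifts the barrier by -0.2 kcal/mol in the median, and by -0.3 kcal/mol to -0.1 kcal/mol in eight of ten; this step belongs to those counted and lies at the upper edge of that span. For a further step that belongs to this class, the estimate of the barrier in the conductor-like model of toluene is the value in the gas phase less 0.2 kcal/mol, in most cases within 0.1 kcal/mol (so far does the span reach from its median); that margin is on the change of medium alone. Carried out on this step, the rule gives 11.3 kcal/mol less 0.2 kcal/mol, that is 11.1 kcal/mol; the barrier computed in the conductor-like model of toluene is 11.2 kcal/mol; the two lie 0.1 kcal/mol apart, inside the margin; the barrier in the gas phase, left as it is, lies just as far from the value computed in the conductor-like model of toluene, 0.1 kcal/mol.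

How often such an estimate holds was counted on some computed cases of the class; for further cases it may hold less often.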